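Student: How do I judge, from the drawn structures alone, how hard it is for a methyl group to shift from one carbon to another in this molecule?

Let me set it as a problem. The step is `N=[C:7]=[C:6](N)[C:8](N)(N)[CH3:4]>>[H]/N=[C:7](\[C:6](N)=[C:8](N)N)[CH3:4]`. On the convention of the answer: unless something else is named, an energy here is an electronic energy at B3LYP-D3/TZVP in the gas phase, and a barrier is counted from the reactant as the data set optimised it on its own. The RGD1 data set gives the energies, at B3LYP-D3/TZVP; ours, on the set's geometries, are the bond orders and charges, at B3LYP-D3(BJ)/def2-SVP; the set assigned the saddle point to this reaction with a trained classifier, and it reports no path followed from it at a DFT level. The data set lists this step in the opposite direction: the side told here as the reactant is the one that it lists as the product, and the barrier told here is counted from the data set's own energies of the saddle point and of that side. How high is the barrier, and where between the two sides does the transition state stand?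

Begin with the reactant, `N=[C:7]=[C:6](N)[C:8](N)(N)[CH3:4]`. The methyl carbon C4 is bonded to C8, a saturated carbon that also bears two amino groups. C8 is bonded to C6, which bears one amino group and is doubly bonded to C7. C7 in turn is doubly bonded to a nitrogen, so that C6, C7 and this nitrogen make a cumulated pair of double bonds.

Now the product, `[H]/N=[C:7](\[C:6](N)=[C:8](N)N)[CH3:4]`. Here the methyl carbon is bonded to C7. Between the two pictures C4-C8 breaks and C4-C7 forms. C6-C7 drops to a single bond, and C6-C8 rises to a double bond. The atoms C4, C8, C6 and C7 make up a ring of four atoms at the transition state, so this is a shift of the methyl group over a chain of three carbons.

What would one say of the barrier with only these drawings? The forecaster reasoned that such a shift of an alkyl group would be very costly in a plain hydrocarbon. It thought that the two amino groups on C8 would steady positive character growing there as the old bond stretches. The forecaster pictured the methyl group being handed over with carbanion-like character to C7, and it judged that this should make the climb cheaper than that of an unassisted shift. It expected the product to be the more stable side. From that the forecaster inferred a transition state with the old bond only moderately stretched, and it expected the new bond to be still long.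

For this step the calculation gives a 52.5 kcal/mol barrier in electronic energy at B3LYP-D3/TZVP in the gas phase (above the reactant as the data set optimised it on its own). On the height of the climb: the blind forecast of 37.0 kcal/mol for the barrier in electronic energy at B3LYP-D3/TZVP in the gas phase (above the reactant as the data set optimised it on its own) came out 15.5 kcal/mol too low. For the balance of the two sides the calculation gives a reaction energy of -26.4 kcal/mol in electronic energy at B3LYP-D3/TZVP in the gas phase (between the molecules of the two sides, each as the data set optimised it on its own). The way back then meets a reverse barrier of 78.9 kcal/mol in electronic energy at B3LYP-D3/TZVP in the gas phase (above the product as the data set optimised it on its own).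

Next, the geometry of the four-atom ring. The calculated saddle point shows 2.26 Å for C4-C8 and 2.18 Å for C4-C7 at the transition state. On the breaking bond: the forecast of 2.05 Å for C4-C8 came out 0.21 Å too short. On the forming bond: the forecast of 2.20 Å for C4-C7 came out 0.02 Å too long, which counts as a hit.

How far have the bonds changed there? A word on the measures: the charges are IAO charges and the bond orders are of Wiberg's kind, in the IAO basis, at B3LYP-D3(BJ)/def2-SVP on the data set's geometries. The calculation finds a bond order of 0.35 for C4-C8 at the transition state and a bond order of 0.36 for C4-C7. On the average of the two: the two forming and breaking bonds have made 50% of their change in bond order on average. The two bonds of the carbon chain show a bond order of 1.53 for C6-C7 and a bond order of 1.04 for C6-C8. The question of charge separation is answered by the charges, which come out as -0.58 e on C4, 0.31 e on C8 and 0.16 e on C7. On the position of the saddle point between the two sides: this is a central transition state.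

Answer: a barrier of 52.5 kcal/mol in electronic energy at B3LYP-D3/TZVP in the gas phase (above the reactant as the data set optimised it on its own); a central transition state.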